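`[n:7]1cc(cc2c1n(C(C)C)nc2)C(NCc1occc1)=O.C[CH2:3][Br:2]`

Two bonds have to change today, N7-C3 and C3-Br2, and you can read both off the drawn reaction: `[n:7]1cc(cc2c1n(C(C)C)nc2)C(NCc1occc1)=O.C[CH2:3][Br:2]>>c12c(n(C(C)C)nc1)[n+:7](cc(c2)C(NCc1occc1)=O)[CH2:3]C.[Br-:2]`. Take the labels one side at a time. On the left, N7 is a ring nitrogen of the substrate, and C3 is the methylene carbon of the bromoethane, bonded to Br2. On the right, N7-C3 is a new bond, N7 carries a formal positive charge, and C3-Br2 is lost, with bromide standing alone. The drawing shows a substitution of halide by a pyridine-type ring nitrogen.

So what do you want to know? How high is the barrier of this step? In which kind of energy do you quote it? And where does the count begin? One saddle point can carry several numbers, all of them correct.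

You need a convention before any number: energies are gas-phase electronic energy, counted from the separate molecules, if nothing else is said. OrbMol v2 (a neural network potential) supplied both energies and geometries. On that footing this step has a 34.7 kcal/mol barrier above the separate molecules, in electronic energy. The path was followed from one starting conformer.

What do you get when you leave the bare electronic energy behind? The calculation goes straight to free energy, with the low modes treated after Grimme. In that treatment each vibration's entropy lies between that of a harmonic oscillator and that of a free rotor, the softer the vibration the closer to the rotor, while zero-point energy and enthalpy stay harmonic. The barrier counted from the separated molecules grows by 13.0 kcal/mol when free energy (1 atm, 298 K, low modes treated after Grimme) takes the place of electronic energy. In this kind of energy the step has a 47.7 kcal/mol barrier above the separated molecules, in free energy.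

Now the zero. Can the count begin anywhere else than with the molecules apart? Yes, with the two partners held together. Count that way and the step has a 43.0 kcal/mol barrier above the partners' complex, in electronic energy. From the complex of both partners the electronic barrier is 8.3 kcal/mol higher than from the separate molecules. In free energy, the same count gives the step a 42.6 kcal/mol barrier above the partners' complex, in free energy. The potential stands in for ωB97M-V in def2-TZVPD.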